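`FC(F)(F)O/[CH:7]=[CH:4]/[CH2:2][O:6][CH:9]=[CH2:5]`

Two bonds carry this rearrangement: C5-C7 forms and O6-C2 breaks. The starting molecule `FC(F)(F)O/[CH:7]=[CH:4]/[CH2:2][O:6][CH:9]=[CH2:5]` holds an oxygen, O6, between a vinyl group, C9 and C5, and an allyl chain, C2, C4 and C7, whose outer carbon C7 bears the trifluoromethoxy group. In the product `FC(F)(F)O[C@@H:7]([CH2:5][CH:9]=[O:6])[CH:4]=[CH2:2]` the atom C7 is joined to C5. C9-O6 rises to a double bond, and an aldehyde results. C2-C4 rises to a double bond. C5-C9 drops to a single bond. C4-C7 drops to a single bond. All six changes lie in one step, and the reacting atoms at the transition state form a ring of six atoms in a chair shape. How high does this saddle point lie, and what does the answer depend on? Which kind of energy is meant, and from which minimum is the count taken?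

A convention comes before any value: energies are given in electronic energy at ωB97M-V/def2-TZVP//B3LYP-D3(BJ)/def2-SVP in the gas phase, unless something else is named, and a barrier is counted from the reactant at its lowest located minimum. On that footing the calculation finds a barrier in electronic energy above the reactant at its lowest located minimum at ωB97M-V/def2-TZVP//B3LYP-D3(BJ)/def2-SVP in the gas phase that comes to 34.3 kcal/mol. The starting point of the count is itself a choice. The path that leads back from the saddle point ends in a minimum of its own. For the same saddle point this gives a barrier in electronic energy above the minimum at the reactant end of the path at ωB97M-V/def2-TZVP//B3LYP-D3(BJ)/def2-SVP in the gas phase that comes to 32.5 kcal/mol.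

The kind of energy is the other choice. Zero-point energy is the vibrational energy that a molecule retains even in its lowest vibrational state. With this term included, going from electronic energy to electronic energy with zero-point energy at B3LYP-D3(BJ)/def2-SVP in the gas phase lowers the barrier, counted from the reactant at its lowest located minimum, by 1.4 kcal/mol, and the computed result is a barrier in electronic energy with zero-point energy above the reactant at its lowest located minimum at ωB97M-V/def2-TZVP//B3LYP-D3(BJ)/def2-SVP in the gas phase that comes to 33.0 kcal/mol. The thermal terms of the enthalpy come next: going from electronic energy to enthalpy at B3LYP-D3(BJ)/def2-SVP in the gas phase lowers the barrier, counted from the reactant at its lowest located minimum, by 1.9 kcal/mol. The saddle point then shows a barrier in enthalpy above the reactant at its lowest located minimum at ωB97M-V/def2-TZVP//B3LYP-D3(BJ)/def2-SVP in the gas phase that comes to 32.4 kcal/mol. How does the picture look once the low vibrational modes are treated after Grimme? In that treatment, going from electronic energy to free energy (low modes after Grimme, 1 atm) at B3LYP-D3(BJ)/def2-SVP in the gas phase moves the barrier, counted from the reactant at its lowest located minimum, by 0.4 kcal/mol, which counts as about the same, and the optimised structures yield a barrier in free energy (low modes after Grimme, 1 atm) above the reactant at its lowest located minimum at ωB97M-V/def2-TZVP//B3LYP-D3(BJ)/def2-SVP in the gas phase that comes to 33.9 kcal/mol. The change of standard state leads to a barrier in free energy (low modes after Grimme, 1 M) above the reactant at its lowest located minimum at ωB97M-V/def2-TZVP//B3LYP-D3(BJ)/def2-SVP in the gas phase that comes to 33.9 kcal/mol. What remains is the plain harmonic treatment. There, going from electronic energy to free energy (harmonic, 1 atm) at B3LYP-D3(BJ)/def2-SVP in the gas phase moves the barrier, counted from the reactant at its lowest located minimum, by 0.2 kcal/mol, which counts as about the same, and the step has a barrier in free energy (harmonic, 1 atm) above the reactant at its lowest located minimum at ωB97M-V/def2-TZVP//B3LYP-D3(BJ)/def2-SVP in the gas phase that comes to 34.5 kcal/mol.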